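`O=C1[C@@H]2CN(C(=O)[NH:8][c:3]3ccc[n:2][c:1]3-[c:4]3[c:5](Cl)ccc[cH:6]3)CCN2C(=O)N1[C@H]1C[C@@H]1c1ccccc1`

A pyridine ring and a benzene ring, joined by the single bond C1-C4, form the biaryl core of `O=C1[C@@H]2CN(C(=O)[NH:8][c:3]3ccc[n:2][c:1]3-[c:4]3[c:5](Cl)ccc[cH:6]3)CCN2C(=O)N1[C@H]1C[C@@H]1c1ccccc1`, compound P. The step, each time, is a rotation about the bond linking two aromatic rings, through the flat form. Three drawings are set side by side here, and the atoms beside each axis are what the eye reads first. Out from the pyridine ring runs a urea, with N8 as its aryl-side nitrogen, and its carbonyl group reaches a piperazine ring. That piperazine ring is fused with a hydantoin ring, whose outer nitrogen holds a cyclopropane ring with a phenyl group on it. Around C1-C4 of compound P, C5 bears a chlorine, C6 bears a hydrogen, C3 bears a nitrogen substituent and N2 is bare. Behind both energies and geometries stands OrbMol v2 (a neural network potential).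

In `CS(=O)(=O)c1ccccc1-c1n[n:9][c:13](-[c:15]2[cH:10]ccc[c:11]2Cl)[n:16]1[CH3:14]`, compound Q, the single bond C13-C15 links a benzene ring to a triazole ring, a five-membered ring holding three nitrogen atoms. The other carbon of that triazole holds a second benzene ring, and a methylsulfonyl group sits on this ring beside its link to the triazole. Next to the axis of compound Q, N16 bears a methyl group, N9 is bare, C11 bears a chlorine and C10 bears a hydrogen.

In `CSc1ccc(C2=[N:23][n:21]3c(n[n:19][c:18]3-[c:22]3[cH:20]c(Cl)cc(Cl)[c:24]3Cl)SC2)cc1`, compound R, the single bond C18-C22 again links a benzene ring to a triazole ring, and here the triazole is fused with a six-membered ring containing sulfur and N23. That fused ring holds a phenyl group with a methylthio group at its far end, and the benzene ring on the axis has further chlorine atoms away from the axis. Of the four atoms beside the axis of compound R, C24 bears a chlorine, C20 bears a hydrogen, N21 belongs to a fused ring and N19 is bare.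

Compound P has six-membered rings on both sides of its axis, while compounds Q and R each set a five-membered ring against a six-membered one. How do the three barriers rank?

Each path is followed by asking which edge of one ring passes which edge of the other. At the top C3 of compound P faces C6 and N2 faces C5. At the outset the angle between the two ring planes of compound P is about 65°, at the top 7°, at the finish about 60°. Where C3 of compound P passes C6, the nearest approach is N8···H6 at 2.15 Å.

The triazole of the second drawing is read in the same way. In the flat form of compound Q N16 lines up with C10, and N9 with C11. The twist of one ring against the other of compound Q moves from about 60° through 1° at the top to about 65°. At the top, where N16 of compound Q meets C10, H14···H10 is down to 2.02 Å.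

The third drawing follows, with its fused ring now on the passing edge. In the flat form of compound R N21 lines up with C20, and N19 with C24. At the top the twist about C18-C22 of compound R comes to 3°; it is about 65° at the outset and about 60° at the finish. N23 is the nitrogen of the fused ring bonded to N21. Where N21 of compound R passes C20, the nearest approach is N23···H20 at 2.10 Å. The potential stands in for ωB97M-V/def2-TZVPD.

The energies now answer the question of rank. Counting starts at the starting form, with gas-phase electronic energy. The pyridine ring reaches its far side over a saddle point 14.7 kcal/mol above the start for compound P. Each barrier comes from one starting conformer only. The triazole ring of the second drawing makes a climb of 9.7 kcal/mol to the saddle point for compound Q. The fused triazole of the third drawing meets a barrier of 4.3 kcal/mol for compound R. From the lowest barrier to the highest the order is compound R, compound Q, compound P. The second minimum of compound P sits 1.9 kcal/mol above the first. The molecules differ in more than the groups beside the axis. The end of compound Q lies at 0.6 kcal/mol against the start, which counts as level, and the end of compound R lies at 0.2 kcal/mol against the start, which counts as level. Each molecule has one computed saddle point here, and others may exist.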